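Take your pencil and look at `COC(=O)O[C:6]1=[CH:8][C@H:7](C)[O:2][C:1](=O)[CH2:3]1`, a six-membered lactone. Walk round the ring, starting from the carbonyl carbon C1. C1 carries the ring oxygen O2 and the methylene carbon C3. O2 is joined to C7, which bears a methyl group and one hydrogen. Next to C7 stands C8, an alkene carbon with one hydrogen, and C8 is double-bonded to C6. C6 is joined back to C3, and it also carries the oxygen of the methyl carbonate group.

What must change on the way to the products? Carbon dioxide has to leave. C3-C1 breaks and C7-O2 breaks. O2-C1 rises to a double bond in the departing carbon dioxide. C3-C6 rises to a double bond, C8-C7 rises to a double bond, and C6-C8 drops to a single bond.

Where, then, is the fork? Both paths change the same bonds, and each goes by the name of the new alkene at C8-C7. The Z-alkene path ends in `[CH2:3]=[C:6](/[CH:8]=[CH:7]\C)OC(=O)OC` and the E-alkene path in `[CH2:3]=[C:6](/[CH:8]=[CH:7]/C)OC(=O)OC`, each with carbon dioxide. The reactant drawn for the E-alkene path, `COC(=O)O[C:6]1=[CH:8][C@@H:7](C)[O:2][C:1](=O)[CH2:3]1`, has the opposite configuration at C7, but the two lactones drawn are simply mirror images, and either enantiomer can take either path.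

What would you guess from the drawing alone? The forecaster reasoned that the whole difference would lie in the way the methyl group on C7 points at the transition state. On the E-alkene path that methyl group should take the outer position and end up trans to the diene chain. On the Z-alkene path it would have to take the inner position near the hydrogens of C3 and, the forecaster mistakenly thought, near the carbonate group on C6, which in fact points outward, away from that position. The forecaster thought that this inner position would already carry a penalty at the transition state. The forecaster expected that the E-alkene path would have the lower barrier, and it thought that the contrast of inner and outer placement would give the size of the gap.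

For all that comes next, the level is ωB97M-V/def2-TZVP//B3LYP-D3(BJ)/def2-SVP in the gas phase and the energies are given in electronic energy, unless something else is named; a barrier is counted from the reactant at its lowest located minimum. Concerning the order of the two paths, the blind forecast that the E-alkene path would have the lower barrier holds: the barrier in electronic energy above the reactant at its lowest located minimum at ωB97M-V/def2-TZVP//B3LYP-D3(BJ)/def2-SVP in the gas phase on the E-alkene path, 39.3 kcal/mol, is lower than that on the Z-alkene path, 47.3 kcal/mol. The blind forecast of 2.5 kcal/mol for the gap by which the E-alkene path would lie below the other, both barriers taken in electronic energy above the reactant at its lowest located minimum at ωB97M-V/def2-TZVP//B3LYP-D3(BJ)/def2-SVP in the gas phase, came out 5.5 kcal/mol too small.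

Now follow the bonds to the saddle point. By bond order is meant the Wiberg bond order in the IAO basis, by charge the IAO charge, at B3LYP-D3(BJ)/def2-SVP. Where on the path do you find the two transition states? The transition state is central in both paths. Take the Z-alkene path and compare the two breaking bonds: C7-O2 is further along than C3-C1 at the Z-alkene transition state. Turn to the E-alkene path and ask the question again: at the E-alkene transition state, C7-O2 is further along than C3-C1. Set the two structures side by side, atom by atom, and the two paths are about the same in the share of its change in bond order that C3-C1 has made, the share of its change in bond order that C7-O2 has made, the charge on C3, the charge on C7, the charge on O2 and the charge on C1, all at the transition state.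

Back to the energies, then. Of the two routes, the E-alkene path is favoured over the Z-alkene path, of the paths computed. In numbers, the barrier in electronic energy above the reactant at its lowest located minimum at ωB97M-V/def2-TZVP//B3LYP-D3(BJ)/def2-SVP in the gas phase of the Z-alkene path lies 8.0 kcal/mol above that of the E-alkene path.

How do the barriers look with the method that produced the geometries? The barrier in electronic energy above the reactant at its lowest located minimum at B3LYP-D3(BJ)/def2-SVP in the gas phase on the E-alkene path, 33.7 kcal/mol, is lower than that on the Z-alkene path, 40.9 kcal/mol.

And the two products, once carbon dioxide has gone? The reaction energy in electronic energy between the separate, relaxed molecules of the two sides at ωB97M-V/def2-TZVP//B3LYP-D3(BJ)/def2-SVP in the gas phase on the Z-alkene path, 5.2 kcal/mol, is higher than that on the E-alkene path, 3.4 kcal/mol.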